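`C=[C:5]([CH:8]=O)[C@@H:3](N)[NH:2]C`

The bonds to be made and broken, N2-C8, C5-C8 and C3-N2, belong to this reaction: `C=[C:5]([CH:8]=O)[C@@H:3](N)[NH:2]C>>C=[C:5]=[CH:3]N.C[NH:2][CH:8]=O`. The steps of one class all share one pattern of changing bonds between the same elements; in this step a carbon-nitrogen bond forms, a carbon-carbon bond breaks, a carbon-nitrogen bond breaks and a carbon-carbon single bond becomes a double bond; the members are steps that start from one molecule, taken from two public data sets and computed anew. Of a structure only the changing bonds, and which of them have an atom in common, decide on membership; 10 non-hydrogen atoms is the largest member's size.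

The reactant is an open-chain molecule in which N2, C3, C5 and C8 lie in sequence. C5 is an alkene carbon: a double bond joins it to a terminal methylene group, and its two single bonds go to C3 and to C8. C8 is the carbon of a formyl group, with its oxygen and one hydrogen. C3 is a stereocentre and bears one hydrogen, a primary amino group and N2. N2 is the nitrogen of a methylamino group and has one hydrogen of its own. In the step, the formyl group passes from C5 to N2: C5-C8 breaks and the new bond N2-C8 forms. C3-N2 breaks, and C3-C5 rises to a double bond. At the saddle point the reacting atoms N2, C3, C5 and C8 form a ring of four atoms. Two molecules result. One is an amide, a formamide with a methyl group on its nitrogen. The other is an allene, with C5 double-bonded to the methylene end and to C3, which now bears the amino group and one hydrogen.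

Barriers from the minimum at the reactant end of the path, in electronic energy, in the gas phase, on geometries optimised at B3LYP-D3(BJ)/def2-SVP. Between B3LYP/def2-SVP and B3LYP-D3(BJ)/def2-SVP this step's barrier moves by -0.5 kcal/mol: from 45.9 kcal/mol to 45.4 kcal/mol. The 419 steps of its class computed alike show -0.5 kcal/mol in the median for that change, eight of ten between -1.5 kcal/mol and +0.1 kcal/mol: this step lies inside that span. A small median move, -0.5 kcal/mol: the allowance is what to mind; the barrier at B3LYP-D3(BJ)/def2-SVP of a next step computed alike is estimated by its barrier at B3LYP/def2-SVP with the class's median added, give or take 1.0 kcal/mol: it held in eight of ten or more of these steps. If nothing is added, this step's barrier at B3LYP/def2-SVP is 0.5 kcal/mol off the one at B3LYP-D3(BJ)/def2-SVP; adding the median gives 45.4 kcal/mol and leaves 0.0 kcal/mol: within the allowance. This step belongs to the 419 steps counted.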